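`[N-:6]=[N+:8]=[O:7].c1ccc([C:2]#[CH:1])nc1>>c1ccc(-[c:2]2[o:7][n:8][n:6][cH:1]2)nc1`

`[N-:6]=[N+:8]=[O:7].COc1ccc([C:2]#[CH:1])cc1>>COc1ccc(-[c:2]2[o:7][n:8][n:6][cH:1]2)cc1`

The pair shown is made of two reactions of a single class: each time, from left to right as drawn, a 1,3-dipolar cycloaddition of nitrous oxide to an alkyne.

Both reactions have nitrous oxide on the left-hand side, its chain running N6, N8, O7, beside a terminal alkyne whose triple bond joins C1, which bears hydrogen, to C2. On the right-hand side of each stands one molecule, a neutral ring of five atoms in the order C2, O7, N8, N6, C1. Two bonds are new: O7-C2 forms and N6-C1 forms. No pair of atoms bonded on the left-hand side is parted on the right-hand side. O7-N8, drawn double on the left, drops to a single bond. The triple bond C2-C1 is drawn as a ring bond on the right, and the formal charges on N6 and N8 are gone.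

The changed group is the one on C2, an atom whose bonds change, and it stands there on both sides of each reaction. In the 2-pyridyl member it is a pyridine ring, attached through the carbon next to the ring nitrogen. In the 4-methoxyphenyl member it is a benzene ring, attached through one carbon, with the methoxy group on the ring carbon opposite.

Either member's reaction energy is a difference between the separate, relaxed molecules of the two sides: right-hand side less left-hand side; the same structures, those optimised in the gas phase, are used in both media; only the medium changes; the reaction energies stay electronic and at B3LYP-D3(BJ)/def2-SVP; a difference of 1.0 kcal/mol or less is too close to call; above that, the lower reaction energy is the more negative or less positive one. Taken in the gas phase, the reaction energy is -48.9 kcal/mol in the 2-pyridyl member's case and -46.8 kcal/mol in the 4-methoxyphenyl member's; the two differ by 2.1 kcal/mol, with the 2-pyridyl member the lower. In a conductor-like polarizable continuum model of acetonitrile the reaction energy of the 2-pyridyl member is -47.7 kcal/mol and that of the 4-methoxyphenyl member -47.3 kcal/mol: too close to call, the difference being 0.4 kcal/mol. On paper, the 4-methoxyphenyl member's reaction forwards and the 2-pyridyl member's backwards add up to an exchange, whose energy is the 4-methoxyphenyl member's reaction energy less the 2-pyridyl member's. As the medium changes, the 2-pyridyl member's reaction energy shifts by +1.2 kcal/mol, the 4-methoxyphenyl member's by -0.5 kcal/mol; with its sign, the difference is +2.1 kcal/mol before and +0.4 kcal/mol after the change, 1.7 kcal/mol apart. For 30 counted pairs from 31 reactions of the class, by size, reaction energies shift by 0.5 kcal/mol in the median and differences change by 0.4 kcal/mol; eight in ten differences change by no more than 0.7 kcal/mol; 13 pairs can be ranked in the gas phase, and in the conductor-like model of acetonitrile the ranking is unchanged in 6, reversed in none and lost, as too close, in 7; this pair is one of the pairs counted for the class. For one more pair from the class, carry the difference in the gas phase over unchanged; eight times out of ten the difference in the conductor-like model of acetonitrile lies within 0.7 kcal/mol of that; in 6 of the 13 ranked pairs the lower member stays the same; single reaction energies are shifted more, but less than twice as much: 0.5 kcal/mol against 0.4 kcal/mol in the median; the counts compare one setting with the other and give no verdict on the continuum model. In this pair the difference changes by 1.7 kcal/mol, outside the rule's 0.7 kcal/mol; in the gas phase the lower reaction energy belongs to the 2-pyridyl member; in the conductor-like model of acetonitrile the call is too close.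

How often such an estimate holds was counted on some computed cases of the class; for further cases it may hold less often.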